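`[CH2:5]=[CH:7][CH:2]=[CH2:6].C=CC(=O)[CH:8]=[CH2:1]`

Student: How close can one come to the barrier and the transition-state geometry of this cycloaddition just by looking at the two molecules?

Let me walk you through one attempt and then through the calculation. The forecaster thought at once of a ring closure in a single event, and it reasoned that no intermediate would appear. It then looked at the carbonyl group next to C8. The forecaster reasoned that this group would polarise the reacting vinyl unit, so that the unsubstituted end C1 should carry the greater weight in the accepting orbital. C8 was thought to be slower to bond, since the forecaster pictured it as tied into conjugation with the carbonyl group. The contact at C1 was therefore expected to be the tighter of the two at the saddle point, and the contact at C8 was expected to remain the more open one. For the barrier, the forecaster assumed a value in the range of other additions of this diene to simple enones, and it reasoned that bringing two molecules together would add an entropy cost. Both new bonds should still be long at the saddle point, the forecaster argued, yet it judged them neither reactant-like nor product-like, so it guessed a central transition state.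

Now to the structures themselves, and the names we shall use: partner A is `[CH2:5]=[CH:7][CH:2]=[CH2:6]`, which bears C2, C5, C6 and C7, and partner B is `C=CC(=O)[CH:8]=[CH2:1]`, which bears C1 and C8. The whole change reads `[CH2:5]=[CH:7][CH:2]=[CH2:6].C=CC(=O)[CH:8]=[CH2:1]>>C=CC(=O)[C@H:8]1[CH2:6][CH:2]=[CH:7][CH2:5][CH2:1]1`. As drawn, C5-C1 forms and C6-C8 forms, which closes a ring of six carbon atoms in `C=CC(=O)[C@H:8]1[CH2:6][CH:2]=[CH:7][CH2:5][CH2:1]1`. Within partner A, C5-C7 drops to a single bond, C2-C6 drops to a single bond, and C7-C2 rises to a double bond. Within partner B, C1-C8 drops to a single bond. The saddle point that was located is the exo one, with the enone s-cis, and its reacting atoms form a ring of six atoms.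

Start with geometry. The optimised saddle point has C5-C1 measuring 2.06 Å at the transition state. On this distance, the forecast of 2.12 Å for C5-C1 was 0.06 Å too long, which counts as a hit. The other contact comes out as C6-C8 measuring 2.54 Å. The forecast of 2.43 Å for C6-C8 was 0.11 Å too short, which counts as a hit.

Next, what does it cost to get there? A word on conventions: what follows is free energy (low modes after Grimme, 1 atm) at ωB97M-V/def2-TZVP on geometries from B3LYP-D3(BJ)/def2-SVP in the gas phase wherever nothing else is named, with each barrier counted from the separated molecules. It is instructive to see how the answer depends on the method, while the geometries stay fixed: the barrier in free energy (low modes after Grimme, 1 atm) above the separated molecules in the gas phase, always with the saddle point and the minima on both sides as optimised at B3LYP-D3(BJ)/def2-SVP, comes to 23.5 kcal/mol at B3LYP-D3(BJ)/def2-SVP, 31.6 kcal/mol at B3LYP/6-31G(d), 21.5 kcal/mol at PBE0-D3(BJ)/def2-SVP, 29.3 kcal/mol at ωB97X-D/6-311+G(d,p) and 30.2 kcal/mol at ωB97M-V/def2-TZVP. The reference value for our comparison is a 30.2 kcal/mol barrier in free energy (low modes after Grimme, 1 atm) above the separated molecules at ωB97M-V/def2-TZVP//B3LYP-D3(BJ)/def2-SVP in the gas phase. As to the height, the blind forecast of 28.5 kcal/mol for the barrier in free energy (low modes after Grimme, 1 atm) above the separated molecules at ωB97M-V/def2-TZVP//B3LYP-D3(BJ)/def2-SVP in the gas phase was 1.7 kcal/mol too low, which counts as a hit.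

Finally, where along the way does the saddle point lie? Distances alone do not tell us, and we need a measure of bonding; by bond order is meant the Wiberg bond order in the IAO basis, by charge the IAO charge, at B3LYP-D3(BJ)/def2-SVP. By that measure C5-C1 has made 45% of its change in bond order at the transition state, and C6-C8 has made 24% of its change in bond order. The calculation also offers one figure for the pair: on average the two forming bonds stand at 34% of their change in bond order. That brings us to the position of the saddle point, where the blind forecast that the transition state would be central does not hold: the saddle point is early.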